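`CC(=O)O/[CH:7]=[CH:4]/[CH:8]=[CH2:1].C[C:3](c1ccccc1)=[S:5]>>CC(=O)O[C@@H:7]1[CH:4]=[CH:8][CH2:1][S:5][C@:3]1(C)c1ccccc1`

`CC(=O)O/[CH:7]=[CH:4]/[CH:8]=[CH2:1].C[C:3](c1ccco1)=[S:5]>>CC(=O)O[C@@H:7]1[CH:4]=[CH:8][CH2:1][S:5][C@:3]1(C)c1ccco1`

The pair shown is made of two reactions of a single class: each time, from left to right as drawn, a hetero-Diels-Alder reaction of a diene with a thiocarbonyl compound.

Same in both: the left-hand side holds the diene, a four-carbon chain C7, C4, C8, C1 with double bonds C7-C4 and C8-C1, an acetate oxygen on C7 and a bare methylene end at C1. Beside it stands a thiocarbonyl compound whose C3 carries a methyl group and is double-bonded to S5. The right-hand side of each reaction is one molecule, a six-membered ring of C7, C4, C8, C1, S5 and C3.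

Two bonds are new there. C7-C3 forms between the acetate-bearing end of the diene and the thiocarbonyl carbon, and C1-S5 forms between the methylene end and the sulfur. No two atoms lose their connection; what is gone is double bonds. C7-C4 drops to a single bond, C8-C1 drops to a single bond, and C3-S5 drops to a single bond. C4-C8 rises to a double bond, the one double bond of the new ring.

The one group changed is the remaining substituent on C3: the phenyl member has a phenyl ring there, the 2-furyl member a 2-furyl ring, joined through the carbon next to the furan oxygen. On the left-hand side that group sits directly on C3, an atom whose bonds change. On the right-hand side it is still on C3, now a ring atom bonded to S5 and C7.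

Both reaction energies are defined alike: the difference between the separate, relaxed molecules of the two sides, with the left-hand side subtracted; at neither level is a structure relaxed again: reactants and products stand as optimised at B3LYP-D3(BJ)/def2-SVP; a difference of 1.0 kcal/mol or less is too close to call; above that, the lower reaction energy is the more negative or less positive one; what is compared throughout is the electronic reaction energy in the gas phase.

At B3LYP/def2-SVP the reaction energy of the phenyl member is -18.6 kcal/mol and that of the 2-furyl member -16.7 kcal/mol; the difference comes to 1.9 kcal/mol, and the lower value belongs to the phenyl member.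

At B3LYP-D3(BJ)/def2-SVP the phenyl member shows a reaction energy of -32.8 kcal/mol, the 2-furyl member one of -29.9 kcal/mol; the phenyl member's reaction energy is the lower of the two, by 2.9 kcal/mol.

Run the 2-furyl member's reaction forwards and the phenyl member's backwards, on paper: the energy of that exchange is the 2-furyl member's reaction energy less the phenyl member's.

As the level changes, the phenyl member's reaction energy shifts by -14.2 kcal/mol, the 2-furyl member's by -13.2 kcal/mol; with its sign, the difference is +1.9 kcal/mol before and +2.9 kcal/mol after the change, 1.0 kcal/mol apart.

Within the class (32 counted pairs from 54 reactions), one reaction energy shifts by 11.6 kcal/mol and a pair's difference by 0.5 kcal/mol (median sizes); in eight pairs out of ten the difference changes by 0.7 kcal/mol at most; a lower member is named at B3LYP/def2-SVP in 25 pairs; at B3LYP-D3(BJ)/def2-SVP that member stays lower in 23, gives way in none, and the call is too close in 2; this pair is one of the pairs counted for the class.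

Looking ahead to the next pair of this class, the difference at B3LYP/def2-SVP is kept as the estimate at B3LYP-D3(BJ)/def2-SVP, with 0.7 kcal/mol either way covering eight cases out of ten; the lower member stays the lower in 23 of 25 pairs that can be ranked; one reaction energy alone shifts by 11.6 kcal/mol in the median, at least double the 0.5 kcal/mol of a difference; the accuracy of either level is not what these counts test.

In this pair the difference changes by 1.0 kcal/mol, outside the rule's 0.7 kcal/mol; at B3LYP/def2-SVP as at B3LYP-D3(BJ)/def2-SVP, the lower reaction energy belongs to the phenyl member.

How often such an estimate holds was counted on some computed cases of the class; for further cases it may hold less often.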